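The step is drawn here. `[Pd+:6]([c:5]1ccccc1Cn1c(O)nc2c(N)nc(NCCCC)nc21)(<-[P:2](C)(C)C)<-[OH:1][B-:4](O)(O)[c:3]1ccc(F)cc1>>[Pd:6]([c:5]1ccccc1Cn1c(O)nc2c(N)nc(NCCCC)nc21)(<-[P:2](C)(C)C)([c:3]1ccc(F)cc1)<-[OH:1][B:4](O)O`

Start at the butyl tail of the drawing. Its nitrogen hangs on a fused purine core that also carries an amino group and a hydroxyl group, and a ring nitrogen of that core holds a methylene link to a benzene ring. That ring reaches the metal through C5, which sits on Pd6. P2 belongs to trimethylphosphine. The last arm on Pd6 is O1, a hydroxyl oxygen giving both its electrons to the metal, and O1 is bonded to B4. B4 carries its other hydroxyl groups and, through C3, a benzene ring with fluorine para to boron. What happens here is the transmetalation of an aryl boronate to palladium. C3 leaves B4 for Pd6.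

The forecaster, working from the drawing alone, saw a cationic palladium with an open site opposite P2, and the strong aryl donor C5 facing the weaker oxygen donor O1. It took the borate as truly negative and its ipso carbon C3 as nucleophilic, with the para fluorine counting for little. With O1 tethering boron beside the metal, it pictured the aryl ring tilting C3 into the open site through a compact ring of Pd6, O1, B4 and C3, helped by some contact already present at the start. It judged the barrier modest, held up by the awkward need to place C3 opposite the strong phosphine and cis to C5. At the saddle point it imagined C3 bridging, with the metal bond almost made and the carbon to boron bond stretched as boron began moving toward trigonal geometry. It called the step strongly exothermic, with charge separation relieved and the empty site filled to give a neutral square-planar complex, tempered by the weak O1 donor and the neighbouring aryl groups.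

Now the calculation. Energies are electronic, for the gas phase, and a barrier counts from the starting minimum. OrbMol v2 is a neural network potential trained on ωB97M-V/def2-TZVPD energies and forces; only one starting conformer was followed. It gives a barrier of 11.5 kcal/mol and a return barrier of 20.8 kcal/mol. The forecast of 11.0 kcal/mol for the barrier was 0.5 kcal/mol too low. Counted from the start, the final form is 9.3 kcal/mol lower. For end minus start the guess was -16.0 kcal/mol, 6.7 kcal/mol too low.

Next come the bonds that move. Pd6-C3 is 2.35 Å at the outset, 2.18 Å at the top and 2.05 Å at the finish. The forecast of 2.22 Å for the forming bond at the saddle point was 0.04 Å too long. At the outset C3-B4 is 1.66 Å, at the top 1.98 Å. On the breaking bond at the saddle point the forecaster said 1.90 Å, which is 0.08 Å too short. B4-O1 goes from 1.54 Å at the outset to 1.47 Å at the top and to 1.38 Å at the finish. The sum of the three oxygen-boron-oxygen angles at B4 is 330° at the outset, 341° at the top and 360° at the finish.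

The metal frame completes the account. Pd6-O1 is 2.13 Å at the outset and 2.14 Å at the top. At the outset the angle C5-Pd6-O1 is 174°, at the top 173°, at the finish 177°. Around Pd6, C3 faces P2 and O1 faces C5 at the top. How the boronate binds, and what follows this step, was not computed.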